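`[CH:1]#[N+:7][O-:9].C[C:5](C(F)(F)F)=[O:2]`

Question: what does replacing the hydrogen on C1 by chlorine do to the addition of `[CH:1]#[N+:7][O-:9]` to `CC(=O)C(F)(F)F`?

The one change between the two structures is the group on C1: the hydrogen member starts from `[CH:1]#[N+:7][O-:9]`, the chloro member from `Cl[C:1]#[N+:7][O-:9]`, and both meet the same ketone, `C[C:5](C(F)(F)F)=[O:2]`. Everything else is identical. The two reactions are drawn as `[CH:1]#[N+:7][O-:9].C[C:5](C(F)(F)F)=[O:2]>>C[C@@:5]1(C(F)(F)F)[O:9][N:7]=[CH:1][O:2]1` and `Cl[C:1]#[N+:7][O-:9].C[C:5](C(F)(F)F)=[O:2]>>C[C@@:5]1(C(F)(F)F)[O:9][N:7]=[C:1](Cl)[O:2]1`.

Reading the labels, two bonds form: C1-O2 and O9-C5. The C1-N7 link drops to a double bond, and O2-C5 drops to a single bond. The product is a ring of five atoms, with C5 still bearing its methyl and trifluoromethyl groups. The changed group stays on C1 throughout. It therefore sits directly on an atom that gains a bond, while C5, the other carbon that gains a bond, carries no change.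

Several things are open. How high is the barrier in each member? What happens at the transition state to the bond forming at C1, and to the one forming at C5? Where does each reaction end?

The answer starts with the barrier. Unless something else is named, an energy here is an electronic energy at ωB97M-V/def2-TZVP on geometries from B3LYP-D3(BJ)/def2-SVP in the gas phase, and a barrier is counted from the separated molecules. In the calculation, from the hydrogen member to the chloro member the barrier in electronic energy above the separated molecules at ωB97M-V/def2-TZVP//B3LYP-D3(BJ)/def2-SVP in the gas phase goes down by 5.8 kcal/mol, from 12.4 kcal/mol to 6.6 kcal/mol.

The bond to ask about next is C1-O2, the one that forms on the atom bearing the changed group. The optimised structures show that C1-O2 at the transition state of the chloro member, 2.02 Å, is longer than that bond at the transition state of the hydrogen member, 1.97 Å.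

Bond orders are Wiberg bond orders in the IAO basis and charges are IAO charges, at B3LYP-D3(BJ)/def2-SVP. What charge sits on C1 at this point? The charge on C1 at the transition state of the chloro member, 0.07 e, is more positive than that at the transition state of the hydrogen member, 0.02 e.

What of the other new bond, O9-C5, and of the atoms O9, O2 and C5? The two members are about the same in the O9-C5 distance, the charge on O9, the charge on O2 and the charge on C5, all at the transition state.

Within each member, how do the two new bonds stand against each other? C1-O2 at the transition state of the hydrogen member, 1.97 Å, is shorter than O9-C5, 2.11 Å, and at the transition state of the hydrogen member, O9-C5 and C1-O2 are about equally far along. C1-O2 at the transition state of the chloro member, 2.02 Å, is shorter than O9-C5, 2.11 Å, and at the transition state of the chloro member, O9-C5 and C1-O2 are about equally far along.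

And where on the path does the saddle point lie? The transition state is early in both members.

Where does each reaction end, once the ring has closed? The reaction energy in electronic energy between the separate, relaxed molecules of the two sides at ωB97M-V/def2-TZVP//B3LYP-D3(BJ)/def2-SVP in the gas phase for the hydrogen member, -41.4 kcal/mol, is higher than that for the chloro member, -50.0 kcal/mol.

A second pair of barriers comes from the method of the geometries: the barrier in electronic energy above the separated molecules at B3LYP-D3(BJ)/def2-SVP in the gas phase for the hydrogen member, 10.3 kcal/mol, is higher than that for the chloro member, 4.4 kcal/mol.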